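On seeing `C[CH2:8][CH2:7][C:3](C)(N)[N:6]=O` and its two products, `[CH2:7]=[C:3](C)N` and `C[CH2:8][N:6]=O`, the forecaster pictured a four-centre fragmentation in which everything happens in a single event. The drawn structures fix what must change. C3 carries a methyl group, an amino group, the nitroso nitrogen N6 and the chain carbon C7, and C7 is joined to C8. The bond C3-N6 breaks. The bond C7-C8 breaks. A new bond, C8-N6, forms. C3-C7 rises to a double bond, which leaves an enamine on one side and a nitrosoalkane on the other.

The forecaster reasoned that a cyclic array of only four heavy atoms could not align its orbitals well and would pay a large penalty for it. It reasoned further that nothing in the molecule would relieve this penalty. The migrating carbon was thought to be an unhelpful one, a saturated primary alkyl carbon that would have to bridge two centres at once. In the forecaster's view the amino group would help only at the end, by conjugation of its lone pair with the new double bond. The nitroso nitrogen was expected to be a reasonable acceptor for the incoming carbon, but the forecaster judged that the geometry would still be unfavourable. The barrier was therefore expected to be high. The forecaster thought the shift would be close to synchronous, so that the breaking carbon-carbon bond and the forming carbon-nitrogen bond should both be long at the saddle point and of roughly the same length. The forecaster argued that the bonds traded should leave the balance close to thermoneutral, so that the transition state should sit near the middle of the path.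

The geometry of the saddle point comes next. In the optimised structure the reacting atoms form a ring of four atoms, and the path runs in one stage. The migrating carbon starts with C7-C8 measuring 1.53 Å at the reactant end of the path. The calculation finds C8-N6 measuring 2.14 Å at the transition state. On this distance, the forecast of 2.20 Å for C8-N6 was 0.06 Å too long, which counts as a hit. The bond that C8 is leaving shows C7-C8 measuring 2.33 Å. The forecast of 2.10 Å for C7-C8 was 0.23 Å too short. The third bond of the ring, between the quaternary carbon and the nitroso nitrogen, has C3-N6 measuring 1.78 Å, against C3-N6 measuring 1.53 Å at the reactant end of the path.

How far has each bond come? For this question the charges are IAO charges and the bond orders are of Wiberg's kind, in the IAO basis, at B3LYP-D3(BJ)/def2-SVP. In these terms C7-C8 stands at 65% of its change in bond order at the transition state, and C8-N6 stands at 41% of its change in bond order. For the bond to the nitroso group, C3-N6 stands at 37% of its change in bond order. The carbon-carbon bond that becomes the double bond of the enamine has a bond order of 1.19 for C3-C7. Over the whole ring, the three forming and breaking bonds have made 48% of their change in bond order on average, and the structure has a synchronicity of 0.82 at the transition state. As to the place of the saddle point on the path, the blind forecast that the transition state would be central holds: this is a central transition state.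

The energy remains. Here what follows is electronic energy at ωB97M-V/def2-TZVP on geometries from B3LYP-D3(BJ)/def2-SVP in the gas phase wherever nothing else is named, with each barrier counted from the minimum at the reactant end of the path. The two ends of the path are separated by a reaction energy in electronic energy between the minima at the two ends of the path at ωB97M-V/def2-TZVP//B3LYP-D3(BJ)/def2-SVP in the gas phase that comes to 16.4 kcal/mol. At this level, the reaction is more uphill than the nearly thermoneutral balance that the forecaster expected. The climb to the four-membered array comes out as a barrier of 73.2 kcal/mol in electronic energy above the minimum at the reactant end of the path at ωB97M-V/def2-TZVP//B3LYP-D3(BJ)/def2-SVP in the gas phase. Against this number, the blind forecast of 60.0 kcal/mol for the barrier in electronic energy above the minimum at the reactant end of the path at ωB97M-V/def2-TZVP//B3LYP-D3(BJ)/def2-SVP in the gas phase was 13.2 kcal/mol too low.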